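The bonds to be made and broken are read from `C[C@H:2]1[C:5](=O)[CH:3]=[C:1]1c1ccco1>>C/[CH:2]=[C:1](/c1ccco1)[CH:3]=[C:5]=O`. One bond breaks, C5-C2, and no bond forms between atoms that were apart. On the left stands a ring of four carbons, C1, C3, C5 and C2, with a carbonyl group at C5, a furan ring on C1 and a methyl group on C2. On the right the ring is gone and the same atoms make an open chain, with the furan ring still on C1 and the methyl group still on C2. The drawn bonds change along this chain: C5-C3 rises to a double bond, C1-C2 rises to a double bond and C3-C1 drops to a single bond. The step drawn here, read from left to right, is an electrocyclic ring opening of a cyclobutenone to a vinylketene.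

How high does the saddle point between these two structures lie? From which structure is that height counted? How far does the number move when the geometries stay and the level of theory changes? For the energies of this step, energies are given in electronic energy at ωB97M-V/def2-TZVP//B3LYP-D3(BJ)/def2-SVP in the gas phase and a barrier is counted from the reactant at its lowest located minimum, unless something else is named. Counted in this way, the calculation places the saddle point at a 32.3 kcal/mol barrier above the reactant at its lowest located minimum, in electronic energy at ωB97M-V/def2-TZVP//B3LYP-D3(BJ)/def2-SVP in the gas phase.

One saddle point can be quoted with different numbers, according to the structure taken as zero. This step has one reactant molecule, so no separated partners enter the count. The minimum at the reactant end of the path is a starting point of its own. From that minimum, the step has a 31.5 kcal/mol barrier above the minimum at the reactant end of the path, in electronic energy at ωB97M-V/def2-TZVP//B3LYP-D3(BJ)/def2-SVP in the gas phase.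

Now the level of theory. Keeping the structures of the saddle point and of the minima on both sides as B3LYP-D3(BJ)/def2-SVP gave them, the barrier in electronic energy above the reactant at its lowest located minimum in the gas phase is 29.3 kcal/mol at B3LYP-D3(BJ)/def2-SVP, 30.0 kcal/mol at B3LYP/6-31G(d), 32.6 kcal/mol at M06-2X/6-31G(d), 33.4 kcal/mol at ωB97X-D/def2-TZVP and 32.3 kcal/mol at ωB97M-V/def2-TZVP. Three of these values can then be set against the level that supplied the geometries. To begin with, going from B3LYP-D3(BJ)/def2-SVP to B3LYP/6-31G(d)//B3LYP-D3(BJ)/def2-SVP, in electronic energy in the gas phase, moves the barrier, counted from the reactant at its lowest located minimum, by 0.7 kcal/mol: the two values count as about the same. Next, going from B3LYP-D3(BJ)/def2-SVP to M06-2X/6-31G(d)//B3LYP-D3(BJ)/def2-SVP, in electronic energy in the gas phase, raises the barrier, counted from the reactant at its lowest located minimum, by 3.3 kcal/mol. Lastly, going from B3LYP-D3(BJ)/def2-SVP to ωB97X-D/def2-TZVP//B3LYP-D3(BJ)/def2-SVP, in electronic energy in the gas phase, raises the barrier, counted from the reactant at its lowest located minimum, by 4.1 kcal/mol.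

The remaining question concerns where the step leads, the open chain on the right of the drawing. The path has a reaction energy of 0.5 kcal/mol between the minima at the two ends of the path, in electronic energy at B3LYP-D3(BJ)/def2-SVP in the gas phase. The step has a reaction energy of 1.2 kcal/mol between the minima at the two ends of the path, in electronic energy at ωB97M-V/def2-TZVP//B3LYP-D3(BJ)/def2-SVP in the gas phase.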